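I look at what is drawn. In `C[CH:2]=[C:3]=O` a methyl group sits on C2, and C2 is doubly bonded to C3, which carries a doubly bonded oxygen. That makes this molecule a ketene. In `C1COC(C[CH:4]=[O:6])O1` C4 is an aldehyde carbon: it carries O6 by a double bond, one hydrogen and a methylene group. That methylene group leads on to a carbon held in a five-membered ring with two oxygens. That ring stays as drawn in the product.

I commit to the bonds. C2-C4 forms, and C3-O6 forms. Then C2-C3 drops to a single bond, and C4-O6 drops to a single bond. The product `C[C@@H]1C(=O)O[C@@H]1CC1OCCO1` holds a four-membered ring.

Now the blind forecast, made from these structures alone. The forecaster pictured C2 attacking C4 and O6 capturing C3. The forecaster thought the two effects of the methyl group would roughly cancel. The forecaster assumed the remote acetal ring would leave the aldehyde an ordinary aliphatic one. The forecaster reasoned that charge would have to build in the transition state with no Lewis acid to stabilise it. The forecaster expected two new sigma bonds in place of two pi bonds to release energy. The forecaster thought the four-membered ring would take back part of that gain.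

How high is the climb? I need a convention first. Energies are given in electronic energy at ωB97M-V/def2-TZVP//B3LYP-D3(BJ)/def2-SVP in the gas phase, unless something else is named, and a barrier is counted from the separated molecules. For this step the calculation gives a 23.1 kcal/mol barrier in electronic energy above the separated molecules at ωB97M-V/def2-TZVP//B3LYP-D3(BJ)/def2-SVP in the gas phase. The blind forecast of 33.0 kcal/mol for the barrier in electronic energy above the separated molecules at ωB97M-V/def2-TZVP//B3LYP-D3(BJ)/def2-SVP in the gas phase was 9.9 kcal/mol too high.

Now the other end of the path. The product comes out with a reaction energy of -35.5 kcal/mol in electronic energy between the separate, relaxed molecules of the two sides at ωB97M-V/def2-TZVP//B3LYP-D3(BJ)/def2-SVP in the gas phase. As for the overall energy change, the blind forecast of -28.0 kcal/mol for the reaction energy in electronic energy between the separate, relaxed molecules of the two sides at ωB97M-V/def2-TZVP//B3LYP-D3(BJ)/def2-SVP in the gas phase was 7.5 kcal/mol too high.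

Back to the saddle point. Where do I count from? There is a second starting point. From it I get a 27.3 kcal/mol barrier in electronic energy above the complex of the two partners at ωB97M-V/def2-TZVP//B3LYP-D3(BJ)/def2-SVP in the gas phase. How far apart do the two zeros lie? Counted from the complex of the two partners the barrier in electronic energy at B3LYP-D3(BJ)/def2-SVP in the gas phase is 6.6 kcal/mol higher than counted from the separated molecules. Keep basis-set superposition in mind: with a double-zeta basis, partners that sit close use each other's basis functions, so the complex and the saddle point both come out a few kcal/mol too low relative to the separated molecules.

I turn to the method. On the geometries optimised at B3LYP-D3(BJ)/def2-SVP, the saddle point's and those of the minima on both sides, the barrier in electronic energy above the separated molecules in the gas phase comes to 19.2 kcal/mol at B3LYP-D3(BJ)/def2-SVP, 24.3 kcal/mol at B3LYP/6-31G(d), 21.1 kcal/mol at M06-2X/6-31G(d), 23.2 kcal/mol at ωB97X-D/def2-SVP and 23.1 kcal/mol at ωB97M-V/def2-TZVP. I take the shifts one at a time. In electronic energy in the gas phase, the change from B3LYP-D3(BJ)/def2-SVP to B3LYP/6-31G(d)//B3LYP-D3(BJ)/def2-SVP raises the barrier, counted from the separated molecules, by 5.1 kcal/mol. A second swap comes next, and in electronic energy in the gas phase, the change from B3LYP-D3(BJ)/def2-SVP to M06-2X/6-31G(d)//B3LYP-D3(BJ)/def2-SVP raises the barrier, counted from the separated molecules, by 1.9 kcal/mol. With the third swap, in electronic energy in the gas phase, the change from B3LYP-D3(BJ)/def2-SVP to ωB97X-D/def2-SVP//B3LYP-D3(BJ)/def2-SVP raises the barrier, counted from the separated molecules, by 4.0 kcal/mol.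

Last, the surroundings. Going from the gas phase to a conductor-like polarizable continuum model of acetonitrile at B3LYP-D3(BJ)/def2-SVP, in electronic energy, moves the barrier, counted from the separated molecules, by 0.9 kcal/mol, which counts as about the same. Its partner model comes next, and going from the gas phase to the SMD (solvation model based on density) continuum model of acetonitrile at B3LYP-D3(BJ)/def2-SVP, in electronic energy, moves the barrier, counted from the separated molecules, by 0.6 kcal/mol, which counts as about the same. I turn to the other solvent. Going from the gas phase to a conductor-like polarizable continuum model of toluene at B3LYP-D3(BJ)/def2-SVP, in electronic energy, moves the barrier, counted from the separated molecules, by 0.5 kcal/mol, which counts as about the same. Finally, going from the gas phase to the SMD (solvation model based on density) continuum model of toluene at B3LYP-D3(BJ)/def2-SVP, in electronic energy, moves the barrier, counted from the separated molecules, by 0.8 kcal/mol, which counts as about the same.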